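`FC(F)(F)O[C@@H:6]1[CH2:8][CH:1]=[N:7]1`

The trifluoromethoxy group stands on C6, joined through its oxygen. C6 also carries one hydrogen and has two ring neighbours, the methylene carbon C8 and the nitrogen N7. The remaining ring atom is C1, which has one hydrogen and is double-bonded to N7, and N7 itself has no hydrogen. So the left side is a four-membered ring of C6, C8, C1 and N7, with one double bond in it and the trifluoromethoxy group as its only substituent.

The step as drawn is `FC(F)(F)O[C@@H:6]1[CH2:8][CH:1]=[N:7]1>>FC(F)(F)O/[CH:6]=[N:7]/[CH:1]=[CH2:8]`.

Both sides hold the same atoms and neither carries a formal charge, so this is an isomerisation: one molecule in, one molecule out. On the right the ring is gone, and a chain runs from the oxygen to C6, N7, C1 and C8. Now go through the bonds. C8-C6 breaks, and this is the one bond lost outright; no bond forms between atoms that were apart. C8-C1 rises to a double bond. N7-C6 rises to a double bond. C1-N7 drops to a single bond.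

Atom by atom the count comes out even. C8 keeps its two hydrogens and stands as the methylene end of the chain, bonded to C1 alone among the heavy atoms. C1 keeps its hydrogen and its two neighbours, N7 and C8. N7 keeps its two neighbours as well, C1 and C6. C6 keeps its hydrogen and its oxygen, and with C8 gone it has three neighbours in place of four. C6 is the one stereocentre on the left, and on the right that stereocentre no longer exists. The trifluoromethoxy group comes across the arrow untouched, still on C6 through its oxygen. The chain on the right has two double bonds, C8-C1 and N7-C6, with C1-N7 as the single bond between them.

How high is the saddle point between this ring and this chain?

No structure was relaxed in a solvent: each number there rests on single points at the gas-phase geometries and is set against the gas phase; energies are electronic, at B3LYP-D3(BJ)/def2-SVP, the barrier counted from the minimum at the reactant end of the path; 0.5 kcal/mol or less counts as about the same.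

For this ring opening the calculation finds a barrier of 24.8 kcal/mol in the gas phase.

With the conductor-like model, acetonitrile raises the barrier by 1.4 kcal/mol; toluene raises it by 0.7 kcal/mol.

With SMD, acetonitrile raises the barrier by 2.5 kcal/mol; toluene raises it by 1.6 kcal/mol.

Between the conductor-like model and SMD the barrier differs most for acetonitrile: by 1.1 kcal/mol, SMD's being the higher.

By charge is meant the IAO charge.

The labelled atoms are C6, which bears the trifluoromethoxy group, the methylene carbon C8, the ring carbon C1 and the nitrogen N7; at them C8-C6 breaks, C8-C1 rises to a double bond, N7-C6 rises to a double bond and C1-N7 drops to a single bond.

The labelled atoms bear about as much charge, whatever its sign, at the transition state as at the reactant end of the path.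

In every 100 steps computed alike whose labelled atoms bear about as much charge, signs aside, at the transition state, acetonitrile in the conductor-like model lowers the barrier in 48, raises it in 17 and leaves it about the same in 35: this step belongs to the 17 with the higher barrier; in SMD acetonitrile raises this step's barrier.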